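In `C[C:2]1=[CH:9][CH:13]=[C:8](C(=O)C(F)(F)F)[CH2:7][CH2:10]1.N#C/[CH:1]=[CH:5]/C#N>>C[c:2]1[cH:9][cH:13][c:8](C(=O)C(F)(F)F)[cH:7][cH:10]1.N#C[CH2:1][CH2:5]C#N` the bonds to make are H7-C1 and H10-C5, and the bonds to break are H7-C7 and C10-H10. As drawn, from left to right, this step is a transfer of two hydrogens from a dihydroarene to an alkene, drawn as one step. The six-membered ring of `C[C:2]1=[CH:9][CH:13]=[C:8](C(=O)C(F)(F)F)[CH2:7][CH2:10]1` carries a methyl group on C2 and, on C8, a carbonyl group that ends in a trifluoromethyl group. The two hydrogens that leave, H7 and H10, sit on C7 and C10, neighbours in the ring. They go to C1 and C5, the two alkene carbons of `N#C/[CH:1]=[CH:5]/C#N`, each of which bears a cyano group. C1-C5 drops to a single bond, and the ring ends as the benzene ring of `Cc1ccc(C(=O)C(F)(F)F)cc1`, beside `N#CCCC#N`.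

How high is the saddle point between these two sides? If a chemist quotes one figure for it, which figure is that? How far does the figure move as each term of the energy comes in?

Start with one convention for everything that comes: energies are given in electronic energy at ωB97M-V/def2-TZVP//B3LYP-D3(BJ)/def2-SVP in the gas phase and a barrier is counted from the separated molecules, unless something else is named. On that footing the calculation gives the step a 30.9 kcal/mol barrier at ωB97M-V/def2-TZVP//B3LYP-D3(BJ)/def2-SVP in the gas phase, in electronic energy, above the separated molecules. Zero-point energy is the next term to bring in. With it, the step has a 27.5 kcal/mol barrier at ωB97M-V/def2-TZVP//B3LYP-D3(BJ)/def2-SVP in the gas phase, in electronic energy with zero-point energy, above the separated molecules. Going from electronic energy to electronic energy with zero-point energy at B3LYP-D3(BJ)/def2-SVP in the gas phase lowers the barrier, counted from the separated molecules, by 3.4 kcal/mol. Enthalpy comes next, with a 27.2 kcal/mol barrier at ωB97M-V/def2-TZVP//B3LYP-D3(BJ)/def2-SVP in the gas phase, in enthalpy, above the separated molecules.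

Free energy comes in several versions, all for one and the same saddle point. The plain harmonic version carries a 39.5 kcal/mol barrier at ωB97M-V/def2-TZVP//B3LYP-D3(BJ)/def2-SVP in the gas phase, in free energy (harmonic, 1 atm), above the separated molecules. Going from electronic energy to free energy (harmonic, 1 atm) at B3LYP-D3(BJ)/def2-SVP in the gas phase raises the barrier, counted from the separated molecules, by 8.6 kcal/mol. Treating the low modes after Grimme gives a 40.9 kcal/mol barrier at ωB97M-V/def2-TZVP//B3LYP-D3(BJ)/def2-SVP in the gas phase, in free energy (low modes after Grimme, 1 atm), above the separated molecules. Going from electronic energy to free energy (low modes after Grimme, 1 atm) at B3LYP-D3(BJ)/def2-SVP in the gas phase raises the barrier, counted from the separated molecules, by 10.0 kcal/mol.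

The standard state of a free energy for dissolved molecules is the fixed concentration at which every species is taken to stand when that free energy is quoted. What does the switch from a pressure to a concentration do to the figure? The harmonic version then stands at a 37.6 kcal/mol barrier at ωB97M-V/def2-TZVP//B3LYP-D3(BJ)/def2-SVP in the gas phase, in free energy (harmonic, 1 M), above the separated molecules. The low-mode version stands at a 39.0 kcal/mol barrier at ωB97M-V/def2-TZVP//B3LYP-D3(BJ)/def2-SVP in the gas phase, in free energy (low modes after Grimme, 1 M), above the separated molecules.

Where does the step lead once it is past the saddle point? The step closes with a -37.2 kcal/mol reaction energy at ωB97M-V/def2-TZVP//B3LYP-D3(BJ)/def2-SVP in the gas phase, in electronic energy, between the minima at the two ends of the path. It also shows a -34.9 kcal/mol reaction energy at B3LYP-D3(BJ)/def2-SVP in the gas phase, in electronic energy, between the minima at the two ends of the path.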